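In `CC[C:9]#[N+:8][CH2-:7].CC(C)(Br)[CH:1]=[O:2]>>CC[C:9]1=[N:8][CH2:7][O:2][C@H:1]1C(C)(C)Br`, two bonds have to be made, C9-C1 and C7-O2, while C1-O2 drops to a single bond. As drawn, from left to right, this step is a 1,3-dipolar cycloaddition of a nitrile ylide to a carbonyl group. On the left stands the ylide, a chain of three atoms: C7 is a methylene end with a formal negative charge, N8 carries a formal positive charge, and C9, joined to N8 by a triple bond, bears an ethyl group. Its partner is an aldehyde: C1 carries one hydrogen, the doubly bonded O2, and a carbon that holds two methyl groups and a bromine atom. On the right stands one neutral molecule with a five-membered ring made up of C9, N8, C7, O2 and C1. No bond between two atoms is lost outright, and the triple bond of the ylide appears as a carbon-nitrogen double bond in the ring. C7 is now a ring methylene between N8 and O2, and the formal charges are gone. O2 is an ether oxygen of the ring. C1 is a stereocentre, drawn with one defined configuration, and the carbon bearing bromine stands on it outside the ring. All energies are electronic energies in the gas phase; each reaction energy is taken between the separate, relaxed molecules of the two sides; both levels are run on one set of geometries, from B3LYP-D3(BJ)/def2-SVP. For this step the calculation gives a reaction energy of -58.4 kcal/mol at B3LYP-D3(BJ)/def2-SVP and of -64.8 kcal/mol at ωB97M-V/def2-TZVP; that is a shift of -6.4 kcal/mol. For this class (51 counted steps), the median shift is -6.0 kcal/mol, with eight of ten between -6.5 kcal/mol and -5.2 kcal/mol; among those counted, this step lies inside that span. With a further step of this class in hand, take 6.0 kcal/mol off its reaction energy at B3LYP-D3(BJ)/def2-SVP to estimate the one at ωB97M-V/def2-TZVP, usually to within 0.8 kcal/mol, that span's farthest reach from its median; the margin tells how well the one level can stand in for the other in this class, not how accurate either is. Applied to this step, the rule turns -58.4 kcal/mol into -64.4 kcal/mol (less 6.0 kcal/mol), against -64.8 kcal/mol at ωB97M-V/def2-TZVP; the difference, 0.4 kcal/mol, is inside the margin.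

How often such an estimate holds was counted on some computed cases of the class; for further cases it may hold less often.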